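A: In `COC(OC)[C:4]1=[CH:9][CH:8]=[CH:6][C@@:5]1(C)[CH:3]=O>>COC(OC)[C:4]1=[C:5](C)[C@H:6]([CH:3]=O)[CH:8]=[CH:9]1` the bonds to make and break are C3-C6, which forms, and C3-C5, which breaks.

B: And the rest of the five-membered ring?

A: In the reactant C5 bears the methyl group and the formyl carbon C3. In the product it bears the methyl group alone, and C6 bears C3 and a hydrogen. Around the ring, C5-C4 rises to a double bond, C8-C9 rises to a double bond, C6-C8 drops to a single bond and C9-C4 drops to a single bond. The dimethoxymethyl group stays on C4.

A: The step drawn here, read from left to right, is a [1,5]-sigmatropic shift of an acyl group around a cyclopentadiene ring.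

B: How high is the saddle point of that shift? And how many numbers can go by the name of its barrier?

A: What follows is electronic energy at ωB97M-V/def2-TZVP on geometries from B3LYP-D3(BJ)/def2-SVP in the gas phase, with each barrier counted from the reactant at its lowest located minimum, wherever nothing else is named. The shift has a barrier of 14.6 kcal/mol in electronic energy above the reactant at its lowest located minimum at ωB97M-V/def2-TZVP//B3LYP-D3(BJ)/def2-SVP in the gas phase.

B: Take the other kinds of energy one at a time.

A: Next comes a barrier of 13.6 kcal/mol in electronic energy with zero-point energy above the reactant at its lowest located minimum at ωB97M-V/def2-TZVP//B3LYP-D3(BJ)/def2-SVP in the gas phase. Then comes a barrier of 13.4 kcal/mol in enthalpy above the reactant at its lowest located minimum at ωB97M-V/def2-TZVP//B3LYP-D3(BJ)/def2-SVP in the gas phase.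

B: Free energy, with harmonic vibrations?

A: The shift has a barrier of 14.0 kcal/mol in free energy (harmonic, 1 atm) above the reactant at its lowest located minimum at ωB97M-V/def2-TZVP//B3LYP-D3(BJ)/def2-SVP in the gas phase. With the other standard state it has a barrier of 14.0 kcal/mol in free energy (harmonic, 1 M) above the reactant at its lowest located minimum at ωB97M-V/def2-TZVP//B3LYP-D3(BJ)/def2-SVP in the gas phase.

B: What about the level of the geometries themselves?

A: The barrier, counted from the reactant at its lowest located minimum, falls by 1.2 kcal/mol when enthalpy takes the place of electronic energy at B3LYP-D3(BJ)/def2-SVP in the gas phase. Likewise, the barrier, counted from the reactant at its lowest located minimum, moves by 0.6 kcal/mol when free energy (harmonic, 1 atm) takes the place of electronic energy at B3LYP-D3(BJ)/def2-SVP in the gas phase: the two values count as about the same.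

B: What does the treatment of low modes change?

A: In the treatment after Grimme, each vibration's entropy lies between that of a harmonic oscillator and that of a free rotor, the softer vibration standing closer to the rotor, while zero-point energy and enthalpy stay harmonic. The shift then has a barrier of 13.8 kcal/mol in free energy (low modes after Grimme, 1 atm) above the reactant at its lowest located minimum at ωB97M-V/def2-TZVP//B3LYP-D3(BJ)/def2-SVP in the gas phase. With the other standard state it has a barrier of 13.8 kcal/mol in free energy (low modes after Grimme, 1 M) above the reactant at its lowest located minimum at ωB97M-V/def2-TZVP//B3LYP-D3(BJ)/def2-SVP in the gas phase.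

B: Keep the geometries and change the level. What comes out?

A: With the saddle point and the minima on both sides kept as optimised at B3LYP-D3(BJ)/def2-SVP, the barrier in electronic energy above the reactant at its lowest located minimum in the gas phase comes to 14.0 kcal/mol at B3LYP-D3(BJ)/def2-SVP, 13.3 kcal/mol at M06-2X/6-311+G(d,p), 10.8 kcal/mol at PBE0-D3(BJ)/def2-TZVP and 14.6 kcal/mol at ωB97M-V/def2-TZVP.

B: And set against the level of the geometries?

A: From B3LYP-D3(BJ)/def2-SVP to M06-2X/6-311+G(d,p)//B3LYP-D3(BJ)/def2-SVP the barrier, counted from the reactant at its lowest located minimum, moves by 0.7 kcal/mol: the two values count as about the same; both barriers are in electronic energy in the gas phase. From B3LYP-D3(BJ)/def2-SVP to PBE0-D3(BJ)/def2-TZVP//B3LYP-D3(BJ)/def2-SVP the barrier, counted from the reactant at its lowest located minimum, falls by 3.2 kcal/mol; both barriers are in electronic energy in the gas phase.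

B: Where does the step lead?

A: The step has a reaction energy that comes to -0.4 kcal/mol in electronic energy between the minima at the two ends of the path at B3LYP-D3(BJ)/def2-SVP in the gas phase. The path has a reaction energy that comes to -0.4 kcal/mol in electronic energy between the minima at the two ends of the path at ωB97M-V/def2-TZVP//B3LYP-D3(BJ)/def2-SVP in the gas phase.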